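`C[Si](C)(C)C[n:9]1[n:8][c:2](C)[o:3][c:5]1=O>>C[Si](C)(C)C[N-:9][N+:8]#[C:2]C.O=[C:5]=[O:3]`

`C[c:2]1[n:8][n:9](-c2cccc(Cl)c2)[c:5](=O)[o:3]1>>C[C:2]#[N+:8][N-:9]c1cccc(Cl)c1.O=[C:5]=[O:3]`

The two reactions shown share their class: either one, taken from left to right as drawn, is a loss of carbon dioxide from a 1,3,4-oxadiazol-2(3H)-one to a nitrile imine.

The single change between the two structures is the group on N9: a (trimethylsilyl)methyl group in the (trimethylsilyl)methyl member, a 3-chlorophenyl group in the 3-chlorophenyl member. In the (trimethylsilyl)methyl member, N9 is bonded to a methylene carbon, and that carbon carries the silicon with its three methyl groups. In the 3-chlorophenyl member, N9 is bonded directly to a carbon of a benzene ring, and the chlorine stands meta to that carbon. On the left-hand side of each reaction stands one molecule, a five-membered ring of C2, N8, N9, C5 and O3, with a methyl group on C2 and an exocyclic carbonyl oxygen on C5. On the right-hand side stand two molecules: carbon dioxide, made up of C5, O3 and the carbonyl oxygen, and an open chain of the methyl group, C2, N8, N9 and the changed group. Two ring bonds are gone in both members, C2-O3 and N9-C5. No pair of atoms is newly bonded. C5-O3 rises to a double bond, and C2-N8, double on the left, is triple on the right, with a positive charge on N8 and a negative charge on N9. The changed group sits on N9, an atom whose bond to C5 is gone, on the left-hand side and on the right-hand side alike.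

The structures of reactants and products were optimised once, at B3LYP-D3(BJ)/def2-SVP, and both levels use them; the reaction energies compared are electronic ones, for the gas phase; two reaction energies within 1.0 kcal/mol of each other are too close to call; otherwise the more negative one is named as the lower; a reaction energy is, for both members, the difference between the separate, relaxed molecules of the two sides, left-hand side subtracted from right-hand side.

Taken at B3LYP-D3(BJ)/def2-SVP, the reaction energy is 50.4 kcal/mol in the (trimethylsilyl)methyl member's case and 44.0 kcal/mol in the 3-chlorophenyl member's; the difference comes to 6.4 kcal/mol, and the lower value belongs to the 3-chlorophenyl member.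

At ωB97M-V/def2-TZVP, 54.5 kcal/mol is computed as the reaction energy of the (trimethylsilyl)methyl member, 48.3 kcal/mol as that of the 3-chlorophenyl member: the 3-chlorophenyl member is lower in reaction energy by 6.2 kcal/mol.

The difference, the 3-chlorophenyl member's reaction energy less the (trimethylsilyl)methyl member's, is itself a reaction energy: that of a formal exchange, the 3-chlorophenyl member's reaction run forwards and the (trimethylsilyl)methyl member's run backwards.

The shifts from B3LYP-D3(BJ)/def2-SVP to ωB97M-V/def2-TZVP are +4.1 kcal/mol (the (trimethylsilyl)methyl member) and +4.3 kcal/mol (the 3-chlorophenyl member); with its sign, the difference is -6.4 kcal/mol before and -6.2 kcal/mol after the change, 0.2 kcal/mol apart.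

For this class the count runs over 86 pairs, which draw on 41 reactions: a pair's difference changes by a median of 0.2 kcal/mol, against 4.2 kcal/mol for a reaction energy alone, both as sizes; in eight pairs out of ten the change is 0.6 kcal/mol or less; 49 pairs can be ranked at B3LYP-D3(BJ)/def2-SVP, and at ωB97M-V/def2-TZVP the ranking is unchanged in 49, reversed in none and lost, as too close, in none; the pairs counted for the class include this pair.

For a pair of the class that was not counted, the difference at B3LYP-D3(BJ)/def2-SVP serves as the estimate at ωB97M-V/def2-TZVP, to within 0.6 kcal/mol eight times out of ten; the ranking is kept in 49 of 49 ranked pairs; one reaction energy alone shifts by 4.2 kcal/mol in the median, at least double the 0.2 kcal/mol of a difference; the 0.6 kcal/mol reflects how the differences scatter, not how accurate either level is.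

In this pair the difference changes by 0.2 kcal/mol, within the rule's 0.6 kcal/mol; and the 3-chlorophenyl member keeps the lower reaction energy from B3LYP-D3(BJ)/def2-SVP to ωB97M-V/def2-TZVP.

How often such an estimate holds was counted on some computed cases of the class; for further cases it may hold less often.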